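As drawn, the reaction `CC(=O)[C:3]#[N+:1][O-:6].O=C(C(F)(F)F)[CH:8]=[CH2:2]>>CC(=O)[C:3]1=[N:1][O:6][C@H:8](C(=O)C(F)(F)F)[CH2:2]1` has a carbonyl group directly on a reacting atom in each molecule: an acetyl group on C3 and a trifluoroacetyl group on C8. As drawn, from left to right, this step is a 1,3-dipolar cycloaddition of a nitrile oxide to an alkene.

The nitrile oxide `CC(=O)[C:3]#[N+:1][O-:6]` contributes three reacting atoms in a row, C3, N1 and O6. C3 is triple-bonded to N1 and has one further neighbour, the carbonyl carbon of the acetyl group, and it bears no hydrogen. N1 carries a formal positive charge, and O6, singly bonded to N1, carries a formal negative charge. The alkene `O=C(C(F)(F)F)[CH:8]=[CH2:2]` contributes two reacting atoms, C2 and C8, joined by a double bond. C2 is a methylene end with two hydrogens. C8 bears one hydrogen and the carbonyl carbon of the trifluoroacetyl group, and the three fluorine atoms sit on the carbon beyond that carbonyl. Neither carbonyl group is among the reacting atoms, and each is drawn unchanged on both sides of the arrow.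

Two bonds form, and they join the ends of the two molecules: C3-C2 is a new bond from the carbon end of the nitrile oxide to the methylene end of the alkene, and O6-C8 is a new bond from the oxygen end to the substituted carbon. C3-N1 drops to a double bond, and C2-C8 drops to a single bond. The product `CC(=O)[C:3]1=[N:1][O:6][C@H:8](C(=O)C(F)(F)F)[CH2:2]1` is new in its five-membered ring, which contains adjacent nitrogen and oxygen atoms and carries no formal charges. C8 is now a stereocentre, drawn in one configuration, and C2 is a ring methylene.

Gas phase, electronic energies, barriers from the complex of the two partners; the geometries come from B3LYP-D3(BJ)/def2-SVP. From the separated molecules this step's barrier at B3LYP-D3(BJ)/def2-SVP reads 1.3 kcal/mol; they first bind to a complex 8.6 kcal/mol below them, and from that complex the barriers here are counted. Keep basis-set superposition in mind: with a double-zeta basis, partners that sit close use each other's basis functions, so the complex and the saddle point both come out a few kcal/mol too low relative to the separated molecules. This step's barrier reads 9.9 kcal/mol at B3LYP-D3(BJ)/def2-SVP and 10.1 kcal/mol at B3LYP-D3(BJ)/def2-TZVP, a move by +0.2 kcal/mol. The class's own record, 1,474 steps computed alike: a median move of +0.7 kcal/mol, eight of ten from +0.1 kcal/mol to +1.2 kcal/mol: this step lies inside that span. What to allow for on a next step of this class computed alike: 0.6 kcal/mol around the barrier at B3LYP-D3(BJ)/def2-SVP with the class's median added, as in eight of ten or more of these steps. For this step too the sum came within the allowance: 10.6 kcal/mol, 0.5 kcal/mol from its barrier at B3LYP-D3(BJ)/def2-TZVP; without the median added the miss is 0.2 kcal/mol; this step is one of the 1,474 steps counted.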